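On seeing `CC[CH:8]=[N+:9]=[N-:6].O=C(C(F)(F)F)[C:4]1=[CH:2]CCC1>>CC[C@@H:8]1[N:9]=[N:6][C@:4]2(C(=O)C(F)(F)F)CCC[C@H:2]12`, the forecaster thought of the diazo carbon C8 as the nucleophilic end of the chain and of N6 as its electrophilic end. The step drawn here, read from left to right, is a 1,3-dipolar cycloaddition of a diazo compound to an alkene. Partner A is `CC[CH:8]=[N+:9]=[N-:6]`, which bears N6, C8 and N9, and partner B is `O=C([C:4]1=[CH:2]CCC1)C(F)(F)F`, which bears C2 and C4.

Reading the drawing as a bench chemist would, C8 carries the ethyl group and a hydrogen, and N9 stands between C8 and N6. C4 carries the ketone with its trifluoromethyl group, and C2 carries a hydrogen. The ring of partner B has five carbons. As drawn, C8-C2 and N6-C4 form, and the C2-C4 and C8-N9 double bonds drop to single bonds.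

The forecaster reasoned that the trifluoromethyl ketone would pull electrons strongly through conjugation. That pull should leave C2 as the most electron-poor site of the alkene, and C8 should attach there first. The forecaster expected N6-C4 to close on the carbon that bears the ketone. It reasoned that this fully substituted and somewhat shielded carbon would bond later and stay longer at the transition state. The forecaster thought the ethyl group on C8 would make the diazo carbon a better nucleophile. The forecaster judged that the barrier should come from a balance between a strongly activated alkene and a hindered ring carbon. The forecaster argued that the reaction should release a lot of heat because two new bonds would form at the expense of a pi bond and a weak dipole. It concluded that the transition state should be early and that both forming bonds should still be long.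

Now to the calculation. The saddle point has a single imaginary frequency of 355i cm-1, and along the path the bonds change in one stage. At the transition state the reacting atoms form a ring of five atoms, and the carbonyl on C4 stands s-cis, its oxygen on the same side of its bond to C4 as the double bond C2-C4.

What I look at next is the gap across each new bond. The optimised structure has a C8-C2 distance of 2.16 Å at the transition state. The forecast of 2.20 Å for C8-C2 came out 0.04 Å too long, which counts as a hit. On the nitrogen side it has an N6-C4 distance of 2.53 Å. The forecast of 2.55 Å for N6-C4 came out 0.02 Å too long, which counts as a hit. For scale, the product end of the path has a C8-C2 distance of 1.55 Å at the product end of the path and an N6-C4 distance of 1.53 Å.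

How far has each bond come at the top of the climb? By bond order is meant the Wiberg bond order in the IAO basis, by charge the IAO charge, at B3LYP-D3(BJ)/def2-SVP. The new bonds stand as C8-C2 with a bond order of 0.39 at the transition state and N6-C4 with a bond order of 0.16. Among the bonds already present in the partners, the saddle point has C8-N9 with a bond order of 1.25, C2-C4 with a bond order of 1.43 and N9-N6 with a bond order of 2.35. C8-C2 has made 39% of its change in bond order, while N6-C4 has made 17% of its change in bond order. On average the two forming bonds stand at 28% of their change in bond order. As for the place of the saddle point along the path, the blind forecast that the transition state would be early holds: the transition state is early. At the transition state, C8-C2 is further along than N6-C4. The motion over the top tells a matching story in its own terms: C8-C2 makes up 71% of the stretching of the two forming bonds in the imaginary mode, and N6-C4 makes up 29% of the stretching of the two forming bonds in the imaginary mode. The step has a synchronicity of 0.61 at the transition state.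

Which way does electron density travel between the two molecules? The frontier orbitals come out as the HOMO of partner A at -5.7 eV at B3LYP-D3(BJ)/def2-SVP and the LUMO of partner B at -2.3 eV at B3LYP-D3(BJ)/def2-SVP. The gap from the HOMO of partner B to the LUMO of partner A at B3LYP-D3(BJ)/def2-SVP, 6.2 eV, is larger than the gap from the HOMO of partner A to the LUMO of partner B at B3LYP-D3(BJ)/def2-SVP, 3.4 eV. At the saddle point, partner A has given up 0.22 e of charge at the transition state, and partner B has taken up 0.22 e of charge at the transition state.

That leaves the question a chemist planning this reaction asks: what does the step cost, and what does it pay back? Unless something else is named, an energy here is an enthalpy at ωB97M-V/def2-TZVP on geometries from B3LYP-D3(BJ)/def2-SVP in the gas phase and a barrier is counted from the separated molecules. The overall step comes with a reaction energy of -33.8 kcal/mol at ωB97M-V/def2-TZVP//B3LYP-D3(BJ)/def2-SVP in the gas phase, in enthalpy, between the separate, relaxed molecules of the two sides. The climb can be split into what each partner spends on changing shape and what the two partners get from meeting. The electronic distortion energy of partner B at B3LYP-D3(BJ)/def2-SVP in the gas phase, 9.1 kcal/mol, is smaller than that of partner A, 13.1 kcal/mol. The 13.1 kcal/mol of electronic energy to distort partner A, the 9.1 kcal/mol of electronic energy to distort partner B and the electronic interaction energy of -20.2 kcal/mol between them add up to the barrier of 2.0 kcal/mol in electronic energy above the separated molecules at B3LYP-D3(BJ)/def2-SVP in the gas phase.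

Now the barrier itself, method by method. Level after level on the same structures (the saddle point and the minima on both sides, from B3LYP-D3(BJ)/def2-SVP), the barrier in enthalpy above the separated molecules in the gas phase reads 3.0 kcal/mol at B3LYP-D3(BJ)/def2-SVP, 2.2 kcal/mol at B3LYP-D3(BJ)/6-31G(d), 8.5 kcal/mol at M06-2X/def2-TZVP, 9.1 kcal/mol at ωB97X-D/def2-TZVP and 7.2 kcal/mol at ωB97M-V/def2-TZVP. The blind forecast of 12.0 kcal/mol for the barrier in enthalpy above the separated molecules at ωB97M-V/def2-TZVP//B3LYP-D3(BJ)/def2-SVP in the gas phase came out 4.8 kcal/mol too high.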